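Which goes first as the sulfur picks up its new oxygen: the old oxygen-oxygen link, or the new bond to sulfur? The step to work from is `O=[S:5]1CCC1.CC(C)[C:2](=[O:6])[O:8][OH:7]>>O=[S:5]1(=[O:7])CCC1.CC(C)[C:2]([OH:6])=[O:8]`. Partner A is `O=[S:5]1CCC1`, which bears S5, and partner B is `CC(C)[C:2](=[O:6])[O:8][OH:7]`, which bears C2, H7, O6, O7 and O8. Partner A is a four-membered ring of one sulfur and three carbons, and that sulfur already carries one oxygen. In partner B, C2 bears an isopropyl group, a double bond to O6 and a single bond to O8; O8 is joined to O7, and O7 carries H7.

Reading across the arrow, S5-O7 forms and H7-O6 forms, while O7-H7 breaks and O7-O8 breaks. C2-O6 drops to a single bond and O8-C2 rises to a double bond. O7 has to part from both O8 and H7 and end up on S5. As drawn, from left to right, this step is an oxidation of a sulfoxide to a sulfone by a peracid. The barrier is computed for the neutral sulfoxide and the neutral peracid in the gas phase, so it gives no rate, and this step alone does not show how a sulfoxide compares with its sulfide.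

Does all of that happen in one go or in stages? Along the path the bonds change in one stage. The peracid starts with O7-O8 measuring 1.43 Å at the reactant end of the path and O7-H7 measuring 0.99 Å. The optimised transition state has 2.08 Å for S5-O7 and 1.66 Å for H7-O6 and 1.01 Å for O7-H7 and 1.83 Å for O7-O8 at the transition state.

Lengths alone leave open how far each bond has come, and here by bond order is meant the Wiberg bond order in the IAO basis, by charge the IAO charge, at B3LYP-D3(BJ)/def2-SVP. On the two bonds at O7 and sulfur, O7-O8 has made 50% of its change in bond order at the transition state, and S5-O7 has made 32% of its change in bond order. Turning to the hydrogen, H7-O6 has made 12% of its change in bond order, and O7-H7 has made 7% of its change in bond order. Back to the opening question: along the path O7-O8 changes before S5-O7. For the hydrogen's two bonds, along the path H7-O6 and O7-H7 change together. Where does the saddle point lie between the two ends? This is an early transition state: on average the four forming and breaking bonds stand at 25% of their change in bond order at the transition state.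

What actually moves at the top? The calculation has a single imaginary frequency of 343i cm-1. Of the stretching of the four forming and breaking bonds in the imaginary mode, O7-O8 makes up 51%, and of the stretching of the four forming and breaking bonds in the imaginary mode, S5-O7 makes up 44%.

Which partner gives electrons? Partner A has given up 0.43 e of charge at the transition state, and partner B has taken up 0.43 e of charge at the transition state. On the sulfur itself, the path runs from S5 with a charge of 1.00 e at the reactant end of the path to S5 with a charge of 1.25 e at the transition state. The orbitals point the same way: the gap from the HOMO of partner A to the LUMO of partner B at B3LYP-D3(BJ)/def2-SVP, 5.8 eV, is smaller than the gap from the HOMO of partner B to the LUMO of partner A at B3LYP-D3(BJ)/def2-SVP, 8.1 eV.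

What does it cost to bend each partner into its transition-state shape? Energies come in here, and unless something else is named, an energy here is an electronic energy at B3LYP-D3(BJ)/def2-TZVP on geometries from B3LYP-D3(BJ)/def2-SVP in the gas phase and a barrier is counted from the separated molecules. The electronic distortion energy of partner A at B3LYP-D3(BJ)/def2-SVP in the gas phase, 1.6 kcal/mol, is smaller than that of partner B, 25.4 kcal/mol. Set against that cost is an electronic interaction energy of -21.1 kcal/mol between the two distorted partners at the transition state at B3LYP-D3(BJ)/def2-SVP in the gas phase.

How high is the climb, then? In the calculation it comes out as a barrier of 7.4 kcal/mol at B3LYP-D3(BJ)/def2-TZVP//B3LYP-D3(BJ)/def2-SVP in the gas phase, in electronic energy, above the separated molecules. And where does the step end? The sulfone and the acid lie at a reaction energy of -66.5 kcal/mol at B3LYP-D3(BJ)/def2-TZVP//B3LYP-D3(BJ)/def2-SVP in the gas phase, in electronic energy, between the separate, relaxed molecules of the two sides.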